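Notes to self on the tert-butyl azide plus bromoalkyne step. What the forecaster could see: the two drawn reactants, the drawn product, the list of bonds that change, and which kind of barrier was asked for. What it could not see: any energy, any length, any bond order from the calculation. The full reaction with its atom labels is `CC(C)(C)[N:6]=[N+:4]=[N-:5].C[C:1]#[C:7]Br>>CC(C)(C)[n:6]1[n:4][n:5][c:1](C)[c:7]1Br`. For naming, partner A is `CC(C)(C)[N:6]=[N+:4]=[N-:5]`, which bears N4, N5 and N6, and partner B is `C[C:1]#[C:7]Br`, which bears C1 and C7.

Reading the drawing myself before anything else. N6 carries the tert-butyl group, N4 is the middle nitrogen, N5 is the terminal one. On the alkyne, C1 carries the methyl group and C7 carries the bromine. N6-C7 forms and N5-C1 forms, so a ring closes; the product ring as drawn has five members, made of three nitrogens and two carbons. The tert-butyl group and the bromine end up on neighbouring ring atoms.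

Now the forecast, retold briefly. The forecaster reasoned that the bromine polarises the triple bond and gives the alkyne some help. It thought that the N6-C7 side, with the tert-butyl group next to the bromine, would take part of that help back. The barrier should therefore be an ordinary one for an uncatalysed addition of this kind, in the forecaster's view. It reasoned that an electronic part and a penalty for tying two molecules into one would both go into the free-energy barrier. The forecaster argued that a lot of energy is released when the ring closes, so the transition state should be early and both new bonds should still be long there. The forecaster expected N5-C1 to be the shorter of the two partial bonds and N6-C7 to be the longer one.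

On to the calculated geometry. At the saddle point the reacting atoms make a ring of five atoms. The optimised structure has N6-C7 measuring 2.25 Å at the transition state. On that length, the forecast of 2.32 Å for N6-C7 is 0.07 Å longer than the calculated value and counts as a hit. The other new bond comes out as N5-C1 measuring 2.15 Å. The forecast of 2.18 Å for N5-C1 is 0.03 Å longer than the calculated value and counts as a hit. For reference, the ring at the end of the path shows N6-C7 measuring 1.37 Å at the product end of the path and N5-C1 measuring 1.36 Å.

Next question: how far along are the bonds at that point? A convention is needed here: by bond order is meant the Wiberg bond order in the IAO basis, by charge the IAO charge, at B3LYP-D3(BJ)/def2-SVP. The two new bonds show an N6-C7 bond order of 0.26 at the transition state and an N5-C1 bond order of 0.30. The bonds that are already there show an N6-N4 bond order of 1.50, an N4-N5 bond order of 2.10 and a C7-C1 bond order of 2.46. Counted as progress, the two forming bonds have made 22% of their change in bond order on average. Regarding the position of the saddle point, the blind forecast that the transition state would be early holds: the transition state is early.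

Charge flow between the two molecules is worth one line: partner A has given up 0.03 e of charge at the transition state.

Now energies. Convention, stated once: what follows is free energy (harmonic, 1 atm) at ωB97M-V/def2-TZVP on geometries from B3LYP-D3(BJ)/def2-SVP in the gas phase wherever nothing else is named, with each barrier counted from the separated molecules. What does it cost to bring each molecule into its saddle-point shape, and what comes back from their contact? In the calculation, the 17.9 kcal/mol of electronic energy to distort partner A, the 12.8 kcal/mol of electronic energy to distort partner B and the electronic interaction energy of -14.4 kcal/mol between them add up to the barrier of 16.3 kcal/mol in electronic energy above the separated molecules at B3LYP-D3(BJ)/def2-SVP in the gas phase. Between the two costs, the electronic distortion energy of partner A at B3LYP-D3(BJ)/def2-SVP in the gas phase, 17.9 kcal/mol, is larger than that of partner B, 12.8 kcal/mol. For the overall step I get a -56.4 kcal/mol reaction energy in free energy (harmonic, 1 atm) between the separate, relaxed molecules of the two sides at ωB97M-V/def2-TZVP//B3LYP-D3(BJ)/def2-SVP in the gas phase. The number that was asked for is a barrier of 34.2 kcal/mol in free energy (harmonic, 1 atm) above the separated molecules at ωB97M-V/def2-TZVP//B3LYP-D3(BJ)/def2-SVP in the gas phase. As to this height, the blind forecast of 33.0 kcal/mol for the barrier in free energy (harmonic, 1 atm) above the separated molecules at ωB97M-V/def2-TZVP//B3LYP-D3(BJ)/def2-SVP in the gas phase lies 1.2 kcal/mol under the calculated value and counts as a hit.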